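Let's begin at the reactant end of the path, with two partners on the left of the arrow and every bond as it is drawn. Here is the reaction as drawn: `CS(=O)(=O)[N:1]=[N+:4]=[N-:2].C[C:8]#[CH:3]>>CS(=O)(=O)[n:1]1[n:4][n:2][cH:3][c:8]1C`. As drawn, from left to right, this step is a 1,3-dipolar cycloaddition of an azide to an alkyne.

What do you see on the left? The azide is a chain of three nitrogens. N1 carries the sulfonyl group, N4 stands in the middle with the formal plus charge, and N2 is the terminal atom with the formal minus charge. In the alkyne, C8 and C3 share the triple bond; C8 carries the methyl group and C3 carries the hydrogen.

Now the right side. The product is drawn with a five-membered ring, and you can walk round it: N1, N4, N2, C3, C8, back to N1. Count where those atoms come from: three from the azide, two from the alkyne. Two bonds form, N1-C8 and N2-C3. In the drawing, the nitrogen with the sulfonyl group ends up bonded to the carbon with the methyl group, and the terminal nitrogen ends up bonded to the carbon with the hydrogen. The sulfonyl group stays on N1 and the methyl group stays on C8.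

Let me fix the terms for you. What follows is electronic energy at B3LYP-D3(BJ)/def2-SVP in the gas phase, with each barrier counted from the complex of the two partners, wherever nothing else is named. Also, by bond order is meant the Wiberg bond order in the IAO basis.

Where do N1, C8, N2 and C3 stand on the climb? At 25% of the stretch of the path in which the bonds change, the electronic energy at B3LYP-D3(BJ)/def2-SVP in the gas phase is 19.8 kcal/mol above the complex of the two partners, with N1-C8 at 2.32 Å (bond order 0.19), N2-C3 at 2.14 Å (0.30).

Where does the transition state lie? The transition state lies at 29% of the stretch of the path in which the bonds change.

How far have the bond changes come there? Judged by how far the bond changes have come at the transition state, 22% on average (under 40% early, over 60% late), the transition state is early; the per cent of the stretch says where it lies on the way, which is another measure.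

And how high is the climb? The calculation finds a barrier that comes to 20.0 kcal/mol in electronic energy above the complex of the two partners at B3LYP-D3(BJ)/def2-SVP in the gas phase. Beside it stands a barrier that comes to 23.4 kcal/mol in electronic energy above the complex of the two partners at ωB97M-V/def2-TZVP//B3LYP-D3(BJ)/def2-SVP in the gas phase. The path has a single stage.

Now turn back to the two pairs of atoms you have been watching, N1 with C8 and N2 with C3. Where do they stand near the close of the stretch? At 96% of the stretch of the path in which the bonds change, the electronic energy at B3LYP-D3(BJ)/def2-SVP in the gas phase is 44.6 kcal/mol below the complex of the two partners, with N1-C8 at 1.51 Å (bond order 1.09), N2-C3 at 1.39 Å (1.26).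

Mark this: the point at 96% of that stretch is not the path's end: its energy stands 15.8 kcal/mol above the minimum at the product end of the path. The step as a whole comes out with a -60.4 kcal/mol reaction energy in electronic energy between the minima at the two ends of the path at B3LYP-D3(BJ)/def2-SVP in the gas phase.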